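`C#Cc1c[cH:3][cH:2][o:1]1`

Three atoms, C2, C3 and H2, make up the ring in which the bonds change at the saddle point. The starting compound `C#Cc1c[cH:3][cH:2][o:1]1` is a furan with an ethynyl group on the ring carbon next to O1 on the far side. C2 is the other carbon joined to O1, and it carries H2. C3 is its neighbour in the ring and carries one hydrogen of its own. In the product `C#CC1=C[CH2:3][C-:2]=[O+:1]1` the former H2 stands on C3, which is now a saturated carbon with two hydrogens. The bond C2-H2 breaks and the bond C3-H2 forms in the same step. C2 is left with only two neighbours, C3 and O1, and is drawn with a negative formal charge beside a positive one on O1. The ethynyl group and the double bond next to it are drawn unchanged on both sides.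

The step is thus the shift of one hydrogen between two adjacent carbons, from a neutral ring to a structure drawn with separated charges. How high is the barrier for such a shift, and how much of the climb is given back on the product side? How much does the answer move when the energy is evaluated again at another level? An energy needs its convention: what follows is electronic energy at B3LYP-D3(BJ)/def2-SVP in the gas phase wherever nothing else is named, with each barrier counted from the minimum at the reactant end of the path.

For the climb to the saddle point the calculation gives a 72.7 kcal/mol barrier in electronic energy above the minimum at the reactant end of the path at B3LYP-D3(BJ)/def2-SVP in the gas phase. For the product side it gives a reaction energy in electronic energy between the minima at the two ends of the path at B3LYP-D3(BJ)/def2-SVP in the gas phase that comes to 61.0 kcal/mol. The levels are now taken by name, beginning with the one that differs only in the dispersion term. There the calculation gives a 72.7 kcal/mol barrier in electronic energy above the minimum at the reactant end of the path at B3LYP/def2-SVP//B3LYP-D3(BJ)/def2-SVP in the gas phase. On the role of that term, at B3LYP-D3(BJ)/def2-SVP, in electronic energy, the D3(BJ) dispersion term moves the barrier, counted from the minimum at the reactant end of the path, by 0.0 kcal/mol, which counts as about the same. The reaction energy is evaluated there too, and the calculation gives a reaction energy in electronic energy between the minima at the two ends of the path at B3LYP/def2-SVP//B3LYP-D3(BJ)/def2-SVP in the gas phase that comes to 61.1 kcal/mol.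

Next comes the first of the two remaining levels, for which the calculation gives a 70.4 kcal/mol barrier in electronic energy above the minimum at the reactant end of the path at M06-2X/def2-TZVP//B3LYP-D3(BJ)/def2-SVP in the gas phase. Against the level of the geometry, in electronic energy in the gas phase, the change from B3LYP-D3(BJ)/def2-SVP to M06-2X/def2-TZVP//B3LYP-D3(BJ)/def2-SVP lowers the barrier, counted from the minimum at the reactant end of the path, by 2.4 kcal/mol. For the product side the calculation gives a reaction energy in electronic energy between the minima at the two ends of the path at M06-2X/def2-TZVP//B3LYP-D3(BJ)/def2-SVP in the gas phase that comes to 59.5 kcal/mol.

The remaining level yields a 68.4 kcal/mol barrier in electronic energy above the minimum at the reactant end of the path at ωB97M-V/def2-TZVP//B3LYP-D3(BJ)/def2-SVP in the gas phase. For the product side it yields a reaction energy in electronic energy between the minima at the two ends of the path at ωB97M-V/def2-TZVP//B3LYP-D3(BJ)/def2-SVP in the gas phase that comes to 56.8 kcal/mol. As for the shift, in electronic energy in the gas phase, the change from B3LYP-D3(BJ)/def2-SVP to ωB97M-V/def2-TZVP//B3LYP-D3(BJ)/def2-SVP lowers the barrier, counted from the minimum at the reactant end of the path, by 4.3 kcal/mol.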